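Start with what is drawn. The reactant `[CH2:9]=[CH:1][O:6][C@H:5]([CH:8]=[CH2:3])C(=O)NC` is an allyl vinyl ether. C5 carries three things: the ether oxygen O6, the vinyl group made of C8 and C3, and the carbonyl carbon of an N-methyl amide. On the other side of O6 sits the second vinyl unit, C1 and C9. In the product `CNC(=O)/C=C/CCC=O` the amide is attached directly to an alkene, and the chain ends in an aldehyde.

The bookkeeping is simple. C9-C3 forms and O6-C5 breaks. C1-O6 rises to a double bond, as does C5-C8. C9-C1 drops to a single bond, and so does C8-C3. The six reacting atoms form a ring of six at the transition state, and the path treated here is the chair one, with the amide carbonyl s-cis to the forming C5-C8 double bond.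

What would one expect from the structures alone? The forecaster reasoned that C5 would take on some cationic or radical-like character as its bond to oxygen loosens. It mistakenly thought that a carbonyl neighbour would stabilise neither, when in fact a carbonyl does stabilise an adjacent radical by conjugation. The forecaster argued that the chair might cost the amide something, and that a weakened bond at a secondary, acceptor-bearing carbon should partly make up for it. The barrier was therefore expected to sit close to that of the parent allyl vinyl ether. For the reaction energy, the forecaster reasoned that making an aldehyde would supply the usual drive. It expected an extra gain because the new trans alkene would be conjugated with the amide carbonyl.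

Now the numbers, with one convention stated beforehand: what follows is electronic energy at ωB97M-V/def2-TZVP on geometries from B3LYP-D3(BJ)/def2-SVP in the gas phase wherever nothing else is named, with each barrier counted from the reactant at its lowest located minimum. For the climb to the chair saddle point the calculation finds a 32.9 kcal/mol barrier in electronic energy above the reactant at its lowest located minimum at ωB97M-V/def2-TZVP//B3LYP-D3(BJ)/def2-SVP in the gas phase. The blind forecast of 27.0 kcal/mol for the barrier in electronic energy above the reactant at its lowest located minimum at ωB97M-V/def2-TZVP//B3LYP-D3(BJ)/def2-SVP in the gas phase came out 5.9 kcal/mol too low. The energy across the whole step comes out as a reaction energy of -18.1 kcal/mol in electronic energy between the separate, relaxed molecules of the two sides at ωB97M-V/def2-TZVP//B3LYP-D3(BJ)/def2-SVP in the gas phase. On that count, the blind forecast of -21.0 kcal/mol for the reaction energy in electronic energy between the separate, relaxed molecules of the two sides at ωB97M-V/def2-TZVP//B3LYP-D3(BJ)/def2-SVP in the gas phase came out 2.9 kcal/mol too low.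

The same saddle point can be quoted in other kinds of energy. With the vibrations at their ground level counted in, going from electronic energy to electronic energy with zero-point energy at B3LYP-D3(BJ)/def2-SVP in the gas phase lowers the barrier, counted from the reactant at its lowest located minimum, by 1.4 kcal/mol. The enthalpy of activation is the heat content of the transition state minus that of the reactant, thermal energy of motion included. For this step, going from electronic energy to enthalpy at B3LYP-D3(BJ)/def2-SVP in the gas phase lowers the barrier, counted from the reactant at its lowest located minimum, by 1.7 kcal/mol. The next kind is free energy, where the computed value is a 32.0 kcal/mol barrier in free energy (harmonic, 1 atm) above the reactant at its lowest located minimum at ωB97M-V/def2-TZVP//B3LYP-D3(BJ)/def2-SVP in the gas phase. Treating the soft vibrations after Grimme leaves a 31.9 kcal/mol barrier in free energy (low modes after Grimme, 1 atm) above the reactant at its lowest located minimum at ωB97M-V/def2-TZVP//B3LYP-D3(BJ)/def2-SVP in the gas phase. Changing the standard state as well yields a 31.9 kcal/mol barrier in free energy (low modes after Grimme, 1 M) above the reactant at its lowest located minimum at ωB97M-V/def2-TZVP//B3LYP-D3(BJ)/def2-SVP in the gas phase.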